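One group is exchanged in this pair: the cyano group of `N#CCC1(Br)N=N1` becomes the methoxycarbonyl group of `COC(=O)CC1(Br)N=N1`. Everything else in the two drawings is identical: a carbon bearing bromine and a methylene arm, held in a three-membered ring closed by a nitrogen-nitrogen double bond. The reaction of the cyano member, with its atoms labelled, is `N#CC[C@@:4]1([Br:2])[N:9]=[N:8]1>>N#CC[C:4][Br:2].[N:9]#[N:8]`. In each member C4-N9 breaks and C4-N8 breaks, and a molecule of dinitrogen departs. The exchanged group stands on the methylene carbon bonded to C4. One carbon therefore lies between the group and the atom that loses both bonds.

What has to be known? Does a change at this distance reach the barrier at all? Does it reach the breaking bonds, or the atoms around them? An energy scale has to be fixed before any of this can be asked: the level here is ωB97M-V/def2-TZVP//B3LYP-D3(BJ)/def2-SVP in the gas phase and the kind of energy electronic energy, save where another is named; a barrier is measured from the reactant at its lowest located minimum. For this pair of structures, from the cyano member to the methoxycarbonyl member the barrier in electronic energy above the reactant at its lowest located minimum at ωB97M-V/def2-TZVP//B3LYP-D3(BJ)/def2-SVP in the gas phase goes up by 1.4 kcal/mol, from 34.0 kcal/mol to 35.4 kcal/mol.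

A sceptic wants that difference seen at a second level too. How does the pair look at the level of the geometries? The barrier in electronic energy above the reactant at its lowest located minimum at B3LYP-D3(BJ)/def2-SVP in the gas phase for the cyano member, 33.7 kcal/mol, and that for the methoxycarbonyl member, 34.6 kcal/mol, are about the same.

The transition states come next, and their terms need defining: by bond order is meant the Wiberg bond order in the IAO basis, by charge the IAO charge, at B3LYP-D3(BJ)/def2-SVP. Where on the path does each saddle point stand? The transition state is central in both members. How far have C4-N9 and C4-N8 come, what charge does C4 carry, and how evenly do the two bonds break? The two members are about the same in the mean share of their change in bond order that the two breaking bonds have made, the charge on C4 and the synchronicity, all at the transition state.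

Where does each step end? In the calculation, the reaction energy in electronic energy between the separate, relaxed molecules of the two sides at ωB97M-V/def2-TZVP//B3LYP-D3(BJ)/def2-SVP in the gas phase for the cyano member, 8.6 kcal/mol, is lower than that for the methoxycarbonyl member, 9.7 kcal/mol.

Still open are N8 and N9, the two ring atoms that depart as one molecule. Does the group, one carbon away from C4, reach them? On the first of these atoms, the charge on N9 at the transition state of the cyano member, -0.04 e, is more negative than that at the transition state of the methoxycarbonyl member, 0.02 e. Turning to its neighbour in the ring, the charge on N8 at the transition state of the cyano member, 0.03 e, is more positive than that at the transition state of the methoxycarbonyl member, -0.04 e.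

Does the charge on N9 at the transition state go along with the barrier in this pair?

In this pair the lower barrier in electronic energy above the reactant at its lowest located minimum at ωB97M-V/def2-TZVP//B3LYP-D3(BJ)/def2-SVP in the gas phase goes with the more negative charge on N9 at the transition state.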